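The ring of atoms in which the bonds change has five members at the saddle point of the step `c1csc([C:6]#[N+:3][O-:1])c1.CS[C:2](C)=[CH2:5]>>CS[C@@:2]1(C)[C:6](c2cccs2)=[N:3][O:1][CH2:5]1`. Going round it, the atoms are C6, N3, O1, C5 and C2. As drawn, from left to right, this step is a 1,3-dipolar cycloaddition of a nitrile oxide to an alkene.

On the left, C6 carries the thiophene ring and is joined by a triple bond to N3, which bears O1; N3 has the formal positive charge and O1 the formal negative one. In the other molecule, C2 carries a methyl group and a methylthio group and is double-bonded to C5, a methylene end. Two bonds form: C6-C2 and O1-C5. C2-C5 drops to a single bond, and C6-N3 is drawn as a double bond in the product.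

The drawings leave the energies open. How high is the barrier, what is the energy between the two sides, and what do these numbers become when the level changes and the structures stay as they are? The saddle point and the minima on both sides were optimised at B3LYP-D3(BJ)/def2-SVP, and each other level in this discussion is a single point on those geometries. Here the level is B3LYP-D3(BJ)/def2-SVP in the gas phase, energies are told in electronic energy and a barrier is measured from the separated molecules, save where something else is named.

For this step, the calculation gives a barrier of 11.6 kcal/mol above the separated molecules, in electronic energy at B3LYP-D3(BJ)/def2-SVP in the gas phase. The step as a whole comes with a reaction energy of -41.7 kcal/mol between the separate, relaxed molecules of the two sides, in electronic energy at B3LYP-D3(BJ)/def2-SVP in the gas phase.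

The next single point carries the same functional with another basis set. What does it give for the same two quantities? The saddle point now comes out with a barrier of 9.7 kcal/mol above the separated molecules, in electronic energy at B3LYP-D3(BJ)/6-31G(d)//B3LYP-D3(BJ)/def2-SVP in the gas phase. For the two sides, this single point returns a reaction energy of -45.6 kcal/mol between the separate, relaxed molecules of the two sides, in electronic energy at B3LYP-D3(BJ)/6-31G(d)//B3LYP-D3(BJ)/def2-SVP in the gas phase. Set against B3LYP-D3(BJ)/def2-SVP, B3LYP-D3(BJ)/6-31G(d)//B3LYP-D3(BJ)/def2-SVP lowers the barrier, counted from the separated molecules, by 1.9 kcal/mol; both barriers are in electronic energy in the gas phase.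

The last single point carries another functional and another basis set at once. What are the two quantities there? The saddle point now comes out with a barrier of 17.1 kcal/mol above the separated molecules, in electronic energy at M06-2X/6-311+G(d,p)//B3LYP-D3(BJ)/def2-SVP in the gas phase. For the two sides, this single point returns a reaction energy of -47.5 kcal/mol between the separate, relaxed molecules of the two sides, in electronic energy at M06-2X/6-311+G(d,p)//B3LYP-D3(BJ)/def2-SVP in the gas phase. Set against B3LYP-D3(BJ)/def2-SVP, M06-2X/6-311+G(d,p)//B3LYP-D3(BJ)/def2-SVP raises the barrier, counted from the separated molecules, by 5.5 kcal/mol; both barriers are in electronic energy in the gas phase.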